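A cyano group sits next to both reacting atoms in the reaction `N#C[C@@H]1[NH:5][CH2:2]1>>N#C[C@@H]1[NH2+:5][CH-:2]1`. Sorted by what happens to the bonds, this step stands with steps that start from one molecule, from two public data sets, recomputed at one level, in which likewise a hydrogen-nitrogen bond forms and a carbon-hydrogen bond breaks. In the steps of one class the same bonds change and the same ones share an atom; the members have at most 9 non-hydrogen atoms. The reactant, `N#C[C@H]1[CH2:2][NH:5]1`, is an aziridine: a three-membered ring of one nitrogen and two carbons, with no formal charge on any atom. The ring nitrogen N5 bears one hydrogen and a lone pair. C2 is the ring methylene carbon; of its two hydrogens, one is H2. The third ring atom is a methine carbon that carries the cyano group, whose carbon is triply bonded to a terminal nitrogen. This methine carbon is a stereocentre and is bonded to both N5 and C2, and these two reacting atoms are themselves directly bonded. H2 stands on the carbon adjacent to the nitrogen that receives it. The C2-H2 bond breaks and the N5-H2 bond forms in the same step. In the product, `N#C[C@H]1[CH-:2][NH2+:5]1`, N5 bears two hydrogens and a formal positive charge, while C2 bears one hydrogen and a formal negative charge. The two barriers told here count from the minimum at the reactant end of the path; in this class one molecule passes through the saddle point; all at B3LYP-D3(BJ)/def2-SVP in the gas phase, the geometries and harmonic frequencies too. To the electronic barrier is added the change in zero-point energy, the energy that a molecule's vibrations keep even at absolute zero. With zero-point energy the barrier of this step reads 66.8 kcal/mol, in electronic energy 70.4 kcal/mol: they differ by the correction, -3.6 kcal/mol. 197 of this class's steps give a median correction of -3.7 kcal/mol; their middle four fifths span -4.3 kcal/mol to -3.2 kcal/mol; the step told here lies inside that range. For a further step of the class: its electronic barrier less 3.7 kcal/mol, margin 0.6 kcal/mol: enough in at least four of five counted steps. What the median correction gives here, 66.7 kcal/mol, misses the computed 66.8 kcal/mol by 0.1 kcal/mol: inside the margin.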